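How high is the barrier to swinging one ring past the other in these two compounds? The first drawing is `C(F)(F)(c1cc(c(-n2[c:6]([NH2:9])[c:7]([c:8](n2)[S:10]C)-[c:5]2[c:1](ccc[cH:4]2)[CH3:2])c(c1)Cl)Cl)F`, molecule A, and the second is `c1c2[cH:16][c:15](-[c:14]3[c:17]([CH3:18])ccc[c:13]3C)[c:12](N)nc2nc(C)n1`, molecule B. Behind both geometries and energies stands a neural network potential, OrbMol v2. Both ends of each path carry the same drawing, with every bond kept. Each shows the passage of two joined aromatic rings through one plane. In both, the moving bond ties a benzene ring to a ring containing nitrogen, and that ring holds an amino group beside the bond. In molecule A, the bond C7-C5 starts from a five-membered ring; in molecule B, the bond C14-C15 starts from a six-membered ring fused to a second six-membered ring. The benzene ring of molecule B has methyl groups on both flanks, while that of molecule A has a methyl group on one flank and a hydrogen on the other.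

Take molecule A first. Around C7-C5 of molecule A, C8 bears a sulfur substituent, C6 bears an amino group, C1 bears a methyl group and C4 bears a hydrogen. Going through the plane brings C8 of molecule A past C4 and C6 past C1. The twist about C7-C5 of molecule A reads 1° at the saddle, against about 70° at the start and about 70° at the end. Where C8 of molecule A passes C4, the nearest approach is S10···H4 at 2.15 Å. At the saddle point, where C6 of molecule A meets C1, H9···H2 is down to 1.80 Å. C7-C5 of molecule A goes from 1.48 Å at the start to 1.50 Å at the transition state and to 1.48 Å at the end. At the start the angle C6-C7-C5 of molecule A is 127°, at the saddle point 133°, at the end 127°.

Molecule B comes next. Around C14-C15 of molecule B, C17 bears a methyl group, C13 bears a methyl group, C12 bears an amino group and C16 bears a hydrogen. Going through the plane brings C17 of molecule B past C16 and C13 past C12. At the start the angle between the two ring planes of molecule B is about 85°, at the transition state 12°, at the end about 85°. Where C17 of molecule B passes C16, H18···H16 closes to 1.97 Å at the saddle point. The potential was trained to match ωB97M-V/def2-TZVPD.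

Now for the energies. Numbers mean gas-phase electronic energy, counted from the starting form. The two paths give a climb of 16.9 kcal/mol to the saddle point for molecule A and a 35.7 kcal/mol barrier for molecule B. Each barrier comes from one starting conformer only. The end of molecule A lies at 0.3 kcal/mol against the start, which counts as level. End minus start of molecule B comes to 0.2 kcal/mol, and the two count as level. A single saddle point was located in each molecule, and more may exist. Putting the two saddle points side by side gives the comparison. Molecule B has the higher barrier, 18.8 kcal/mol above that of molecule A. Before you carry that across the series, look again at the rest of each drawing: molecule A carries a further benzene ring on a ring nitrogen, with chlorine atoms and a trifluoromethyl group, and molecule B has a methyl group on its fused ring. These molecules differ in more than the groups next to the axis.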